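Notes on `FC(F)[c:9]1nc[cH:6][n:7][n:2]1.COc1cccc([C:5]#[CH:3])c1>>COc1cccc(-[c:5]2[c:9](C(F)F)nc[cH:6][cH:3]2)c1.[N:7]#[N:2]`. The starting ring is six-membered with three nitrogens. C9 carries a difluoromethyl group, the only substituent on that ring, and is bonded to N2 and to a ring nitrogen that has no label. C6 carries a hydrogen and is bonded to N7. N2 and N7 are bonded to each other. On the alkyne, C5 carries the methoxyphenyl ring and C3 carries a hydrogen. Partner A is `FC(F)[c:9]1nc[cH:6][n:7][n:2]1`, which bears N2, C6, N7 and C9, and partner B is `[CH:3]#[C:5]c1cccc(OC)c1`, which bears C3 and C5.

From the drawing: C9-C5 forms, C6-C3 forms, C9-N2 breaks and N7-C6 breaks. N2 and N7 leave as dinitrogen. The product ring is again six-membered, now with a single nitrogen.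

As drawn, from left to right, this step is a Diels-Alder reaction of a triazine or pyridazine with an alkyne in which dinitrogen leaves in the same kinetic step. From the saddle point the path followed at this level leads down to the aromatic ring and dinitrogen and passes the bicyclic adduct's geometry without stopping at a minimum. Charges are IAO charges and bond orders are Wiberg bond orders in the IAO basis, at B3LYP-D3(BJ)/def2-SVP.

Open points. Do the two new bonds grow at one pace, or does one run ahead? Do C9-N2 and N7-C6 open at one pace? Which partner gives electrons? Where between the two ends does the saddle point lie?

The saddle point, with a single imaginary frequency of 493i cm-1, has lengths of 2.52 Å for C9-C5 and 1.94 Å for C6-C3 and 1.37 Å for C9-N2 and 1.39 Å for N7-C6 at the transition state. Back at the reactant end, the ring has C9-N2 measuring 1.33 Å at the reactant end of the path and N7-C6 measuring 1.33 Å. Turning to bond orders, the bond order of C9-C5 at the transition state, 0.21, is smaller than that of C6-C3, 0.48. For the breaking pair, the bond order of C9-N2 at the transition state, 1.29, is larger than that of N7-C6, 1.21.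

C6-C3 is further along than C9-C5 at the transition state. In progress terms, C6-C3 stands at 33% of its change in bond order at the transition state, and C9-C5 stands at 15% of its change in bond order. Now the ring bonds: along the path N7-C6 and C9-N2 change together, and along the path C6-C3 changes before C9-N2. Placing the saddle point: on average the four forming and breaking bonds stand at 20% of their change in bond order at the transition state, and this is an early transition state. The path runs in two stages through a single transition state, with no minimum between them.

For the electrons, the orbitals come next: the gap from the HOMO of partner B to the LUMO of partner A at B3LYP-D3(BJ)/def2-SVP, 3.5 eV, is smaller than the gap from the HOMO of partner A to the LUMO of partner B at B3LYP-D3(BJ)/def2-SVP, 5.9 eV. On the charge itself, partner B has given up 0.11 e of charge at the transition state.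

How high is the climb, and where does the step end? Unless something else is named, an energy here is an electronic energy at ωB97M-V/def2-TZVP on geometries from B3LYP-D3(BJ)/def2-SVP in the gas phase and a barrier is counted from the complex of the two partners. The calculation gives a barrier of 32.8 kcal/mol above the complex of the two partners, in electronic energy at ωB97M-V/def2-TZVP//B3LYP-D3(BJ)/def2-SVP in the gas phase. At the end of the path stands a reaction energy that comes to -94.9 kcal/mol between the minima at the two ends of the path, in electronic energy at ωB97M-V/def2-TZVP//B3LYP-D3(BJ)/def2-SVP in the gas phase.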